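`CC(C)([C@@H]1CC(=O)N(c2ccccc2)C1=O)[C:4](C)=[O:3].[RuH:1]<-1<-2<-3<-4<-5<-6([O]CC[NH:5]1C)<-[cH]1[c]2(C)[cH]3[c]6([cH]4[c]51C)C`

The organic partner is a methyl ketone, with O3 on the carbonyl carbon C4, and the other group on C4 is a carbon with two methyl groups, itself bonded to a succinimide ring that has a phenyl group on its nitrogen. This ketone is bonded to no metal atom and lies beside a ruthenium hydride complex: `CC(C)([C@@H]1CC(=O)N(c2ccccc2)C1=O)[C:4](C)=[O:3].[RuH:1]<-1<-2<-3<-4<-5<-6([O]CC[NH:5]1C)<-[cH]1[c]2(C)[cH]3[c]6([cH]4[c]51C)C>>CC(C)([C@@H]1CC(=O)N(c2ccccc2)C1=O)[C@@H:4](C)[OH:3].[Ru:1]1<-2<-3<-4<-5<-6(<-[c]7(C)[cH]2[c]6([cH]3[c]4([cH]57)C)C)[O]CC[N:5]1C`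

Behind both energies and geometries stands OrbMol v2 (a neural network potential). An arrow marks a ligand atom that lends electrons to the metal, and arrows from neighbouring carbons stand together for one side-on hold. The ligands of Ru1 at the start include mesitylene and an amino alkoxide. The arene sits on Ru1 through its ring carbons, and the other ligand holds Ru1 through its oxygen and through N5, which closes a chelate ring. Ru1 also carries the hydride H1, and N5 carries a methyl group and the hydrogen H5.

As drawn, the step is a transfer of two hydrogens, one from ruthenium and one from nitrogen, to a carbonyl group. As the drawing has it, C4-H1 and O3-H5 form, and Ru1-H1 and N5-H5 break. The right side of the drawing holds a secondary alcohol with a defined configuration at C4, next to a ruthenium amido complex that keeps its arene and its chelate ring. The stereocentre on the succinimide ring stays as drawn throughout.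

The drawing leaves the timing to the geometry. How far along is each hydrogen at the top of the barrier? Does the hydride reach C4 before the proton reaches O3? Do both hydrogens cross at a single saddle point, or is there a stop between? Take the three points in turn.

At the start and at the end the two drawn molecules lie together as a single complex; no bond lengths are given for the start and the end, as too few were checked. C4-H1 is 1.24 Å at the top of the barrier, and Ru1-H1 comes to 1.98 Å at the top of the barrier. N5-H5 measures 1.10 Å at the top of the barrier, and at the top of the barrier O3-H5 measures 1.48 Å. At the top of the barrier the angle Ru1-H1-C4 comes to 146°, and the angle N5-H5-O3 is 168° at the top of the barrier. O3-C4 is 1.32 Å at the top of the barrier, and Ru1-N5 is 2.13 Å at the top of the barrier. The hydride still bridges metal and carbon at the saddle point, nearer to carbon, while the proton is on the move. A stop on the way, at an ion pair in which only the hydride has moved, is not ruled out by this method, and it would mean a second saddle point.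

OrbMol v2 imitates ωB97M-V/def2-TZVPD, and a small network taught at this level on similar steps corrected the electronic energies. Zero-point energy is missing from the electronic energies, and a hydrogen moves in this step. Values are gas-phase electronic energy, measured from the starting minimum. The step passes through a saddle point 16.3 kcal/mol above the start. One conformer and arrangement of the partners was followed, and a lower one is not ruled out. Counted from the start, the final form is 1.0 kcal/mol lower, and the barrier stands at 17.3 kcal/mol for the reverse step. The other steps of the cycle were not calculated.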